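`CCOc1cccc[n:2]1.C[C:9]1(C(F)(F)F)[O:7][O:8]1`

Let us begin with what stands on the board. The pyridine ring has an ethoxy group on the ring carbon next to N2. The three-membered ring holds C9, O7 and O8, and C9 carries a methyl group and a trifluoromethyl group. Written out, the step is `CCOc1cccc[n:2]1.C[C:9]1(C(F)(F)F)[O:7][O:8]1>>CCOc1cccc[n+:2]1[O-:7].C[C:9](C(F)(F)F)=[O:8]`. The step drawn here, read from left to right, is an oxidation of a pyridine at nitrogen to its N-oxide by a dioxirane. Reading across the arrow, we see N2-O7 form, while O7-O8 breaks and O7-C9 breaks, so O7 leaves the ring and moves over to N2. O8 stays on C9, and the O8-C9 bond gains double-bond character in the ketone we draw on the right.

What would we say from these structures alone? The forecaster reasoned that the lone pair on N2 would attack O7 while O7-O8 stretched. It reasoned that O7-C9 would stay intact until O7-O8 had largely broken. The forecaster argued that the attack on O7 would release energy, so the transition state should be early. The forecaster pictured one transition state with the two bond breakings staggered in time, and it concluded that the path would run in two stages. The forecaster thought that the trifluoromethyl group on C9 would make O7 and O8 more electrophilic. It judged that the ethoxy group next to N2 would both enrich and deplete the nitrogen, and it reasoned that the barrier should follow from that balance.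

Now we turn to the calculation. What follows is electronic energy at B3LYP-D3(BJ)/def2-SVP in the gas phase, with each barrier counted from the complex of the two partners, wherever nothing else is named. Charges are IAO charges and bond orders are Wiberg bond orders in the IAO basis. We keep our eye on O7, and 2% into the stretch of the path in which the bonds change, the electronic energy at B3LYP-D3(BJ)/def2-SVP in the gas phase stands at 6.0 kcal/mol above the complex of the two partners; N2-O7 is 2.26 Å long (bond order 0.10), O7-O8 is 1.56 Å long (0.86), O7-C9 is 1.38 Å long (0.94).

Where does the transition state lie on this stretch? 33% of the stretch of the path in which the bonds change lies before the transition state. The blind forecast that the transition state would be early holds: judged by how far the bond changes have come at the transition state, 35% on average (under 40% early, over 60% late), the transition state is early; the per cent of the stretch says where it lies on the way, which is another measure.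

How high is the barrier there? We find a 22.5 kcal/mol barrier above the complex of the two partners, in electronic energy at ωB97M-V/def2-TZVP//B3LYP-D3(BJ)/def2-SVP in the gas phase. Beside it stands a 12.0 kcal/mol barrier above the complex of the two partners, in electronic energy at B3LYP-D3(BJ)/def2-SVP in the gas phase. The blind forecast of 13.0 kcal/mol for the barrier in electronic energy above the complex of the two partners at B3LYP-D3(BJ)/def2-SVP in the gas phase lies 1.0 kcal/mol over the calculated value and counts as a hit.

Do O7-O8 and O7-C9 change together, or one after the other? The blind forecast that O7-O8 would change before O7-C9 along the path holds: along the path O7-O8 changes before O7-C9. O7-O8 has made half of its change by 31% of the stretch of the path in which the bonds change, and O7-C9 has made half of its change by 54% of that stretch. For the shape of the whole path, the blind forecast that the path would run in two stages does not hold: the path has a single stage.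

We come back to O7, and 76% into the stretch of the path in which the bonds change, the electronic energy at B3LYP-D3(BJ)/def2-SVP in the gas phase stands at 20.9 kcal/mol below the complex of the two partners; N2-O7 is 1.30 Å long (bond order 1.15), O7-O8 is 2.48 Å long (0.07), O7-C9 is 2.06 Å long (0.17). At 76% of that stretch the path is not yet at its end: the energy there lies 9.3 kcal/mol above the minimum at the product end of the path. The calculation gives a reaction energy that comes to -30.2 kcal/mol between the minima at the two ends of the path, in electronic energy at B3LYP-D3(BJ)/def2-SVP in the gas phase. B3LYP-D3(BJ)/def2-SVP puts this step's reaction energy too low: on the same geometries ωB97M-V/def2-TZVP gives -22.9 kcal/mol.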